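`N/[CH:9]=[CH:2]\C[N:4]=[C:3]=O`

Two bonds have to be made: C9-C3 forms and C2-N4 forms. Nothing is cut outright. In the drawn structures C9-C2 drops to a single bond, and N4-C3 drops to a single bond as well. The whole change is `N/[CH:9]=[CH:2]\C[N:4]=[C:3]=O>>N[C@H:9]1[C:3](=O)[N:4]2C[C@H:2]21`.

What can be read off the reactant `N/[CH:9]=[CH:2]\C[N:4]=[C:3]=O` with certainty? C9 carries the amino group and is doubly bonded to C2. C2 is linked through one methylene carbon to N4, and N4 is doubly bonded to C3, the carbon that also holds the oxygen. In the product `N[C@H:9]1[C:3](=O)[N:4]2C[C@H:2]21` the atoms C9, C3, N4 and C2 make up a ring of four atoms. N4, the methylene carbon and C2 close a second ring of three atoms, and the two rings share the C2-N4 bond. The reacting atoms at the transition state are the same four.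

That is all the drawing tells. Three things stay open. Where do the atoms stand, and what has been paid in energy, at the reactant end of the stretch in which the bonds change? How high is the top, and where does it lie? Do the two new bonds change together or one after the other?

A sceptic wants the conventions fixed ahead of any number. For the energies, what follows is electronic energy at B3LYP-D3(BJ)/def2-SVP in the gas phase wherever nothing else is named, with each barrier counted from the minimum at the reactant end of the path. For the bonding, bond orders are Wiberg bond orders in the IAO basis and charges are IAO charges.

Now the reactant end, where the two pairs of atoms that must join are the thing to look at. The calculation gives that 2% into the stretch of the path in which the bonds change, the electronic energy at B3LYP-D3(BJ)/def2-SVP in the gas phase stands at 39.9 kcal/mol above the minimum at the reactant end of the path; C9-C3 is 2.21 Å long (bond order 0.09), C2-N4 is 2.21 Å long (0.03).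

Next comes the height of the top. The calculation gives a 64.1 kcal/mol barrier in electronic energy above the minimum at the reactant end of the path at B3LYP-D3(BJ)/def2-SVP in the gas phase. A second functional on the same geometry is a fair check to demand, and it gives a 60.5 kcal/mol barrier in electronic energy above the minimum at the reactant end of the path at ωB97M-V/def2-TZVP//B3LYP-D3(BJ)/def2-SVP in the gas phase.

Where on the path is that top? According to the calculation, the transition state lies at 43% of the stretch of the path in which the bonds change.

Which of the two new bonds has come further by then, and does one wait for the other? By the computed bond orders, along the path C2-N4 lags behind C9-C3.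

What remains to be known is the state of the two bonds at the product end, and the energy there. According to the calculation, 96% into the stretch of the path in which the bonds change, the electronic energy at B3LYP-D3(BJ)/def2-SVP in the gas phase stands at 48.2 kcal/mol above the minimum at the reactant end of the path; C9-C3 is 1.53 Å long (bond order 0.91), C2-N4 is 1.64 Å long (0.80).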